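`FC[C:4](CF)=[O+:8][O-:2].C1COC(C[OH:6])O1`

The carbon C4 of the carbonyl oxide carries two fluoromethyl groups, and the hydroxyl oxygen O6 of the alcohol sits on a methylene attached to a dioxolane ring: `FC[C:4](CF)=[O+:8][O-:2].C1COC(C[OH:6])O1>>FC[C:4](CF)([O:8][OH:2])[O:6]CC1OCCO1`. As drawn, from left to right, this step is an addition of the O-H bond of a single water or alcohol molecule across a carbonyl oxide, computed in the gas phase.

The carbonyl oxide is `[O-:2][O+:8]=[C:4](CF)CF`: C4 is double-bonded to O8, which has the formal plus charge, and O8 carries the terminal O2 with the formal minus charge. The alcohol is `[OH:6]CC1OCCO1`. Its ring has five atoms, three carbons and two oxygens, and the methylene hangs on the ring carbon that lies between the two oxygens. On the product side stands one molecule, `[OH:2][O:8][C:4](CF)(CF)[O:6]CC1OCCO1`, with no formal charges. New are the C4-O6 bond, between the alcohol oxygen and the carbon of the carbonyl oxide, and the O2-H6 bond, at the end of a hydroperoxide group. The O6-H6 bond is gone: H6 passes from O6 to O2. C4-O8 drops to a single bond. C4 now bears two oxygens, O8 and O6, beside its fluoromethyl groups.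

The two levels differ in how the energy is computed, not in the structures: the geometries are those of B3LYP-D3(BJ)/def2-SVP; the energies are electronic, in the gas phase; a reaction energy is the difference between the separate, relaxed molecules of the two sides. The reaction energy of this step is -54.4 kcal/mol at M06-2X/def2-TZVP, -52.8 kcal/mol at ωB97M-V/def2-TZVP: the reaction energy shifts by +1.6 kcal/mol. For this class (124 counted steps), the median shift is +1.6 kcal/mol, with eight of ten between +0.6 kcal/mol and +2.2 kcal/mol; this step is not among those counted; it lies inside that span. As to a further step of the class, the class's rule gives that step's reaction energy at ωB97M-V/def2-TZVP as the one at M06-2X/def2-TZVP plus 1.6 kcal/mol; 1.0 kcal/mol is the margin, that span's farthest reach from its median; such a margin covers the move from one level to the other and says nothing of the error left at the second; a margin of more than half the median (1.0 kcal/mol on 1.6 kcal/mol) leaves the sign of the shift settled in eight cases of ten and its size open between +0.6 kcal/mol and +2.2 kcal/mol: what carries over is which way, not how far. On this step -54.4 kcal/mol plus 1.6 kcal/mol gives -52.8 kcal/mol, which is the value computed at ωB97M-V/def2-TZVP to the tenth; taken over unchanged, the value at M06-2X/def2-TZVP would lie 1.6 kcal/mol from the one at ωB97M-V/def2-TZVP.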